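The question is which bonds change in `[CH:4]#[N+:5][CH2-:3].C/[CH:9]=[CH:8]/[N+](=O)[O-]>>C[C@@H:9]1[CH2:3][N:5]=[CH:4][C@H:8]1[N+](=O)[O-]` and how high the barrier of this step stands.

C4-C8 forms and C3-C9 forms, and these are the two new bonds of the step. No bond breaks outright; C8-C9 drops to a single bond. The partners can be read from the drawing. One partner is a chain of three heavy atoms: C4 carries one hydrogen and a triple bond to N5, N5 carries a formal positive charge, and C3 is a methylene end with a formal negative charge. The other partner is an alkene: C9 bears a methyl group, C8 bears the nitro group, and the two groups are drawn trans across the double bond.

The two ends of the chain, C3 and C4, are the atoms that meet the alkene carbons. C3 joins C9 and C4 joins C8, so the nitro carbon ends up beside C4 and the methyl carbon beside C3. Counted round the product, the ring has five members, four carbons and one nitrogen. Going round it from C9, one passes C3, N5, C4 and C8 and returns to C9. N5 now has a double bond to C4 where the chain had a triple bond, and the formal charges of the chain are gone from the ring. C4 keeps its one hydrogen, C3 its two, and C8 and C9 one each, so no hydrogen moves. The methyl group stays on C9 and the nitro group stays on C8, both outside the ring, and the nitro group keeps its own formal charges. C8 and C9 are stereocentres in the product as drawn. What remains is the height of the barrier.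

No structure was relaxed in a solvent: each number there rests on single points at the gas-phase geometries and is set against the gas phase; energies are electronic, at B3LYP-D3(BJ)/def2-SVP, the barrier counted from the complex of the two partners; 0.5 kcal/mol or less counts as about the same. For this step the calculation finds a barrier of 6.6 kcal/mol in the gas phase. Acetonitrile lowers the barrier by 1.2 kcal/mol in the conductor-like model and lowers it by 0.7 kcal/mol in SMD. Toluene lowers the barrier by 0.6 kcal/mol in the conductor-like model and lowers it by 0.4 kcal/mol in SMD: the second counts as about the same as in the gas phase. Of the two solvents in the conductor-like model, acetonitrile gives the lower barrier, by 0.6 kcal/mol. Charges are IAO charges. The labelled atoms are the methylene end C3, the nitrogen N5 and the carbon end C4 of the three-atom chain, with the nitro carbon C8 and the methyl carbon C9 of the alkene, and at them C4-C8 forms, C3-C9 forms and C8-C9 drops to a single bond. Signs aside, the labelled atoms bear 0.11 e less charge at the transition state than at the reactant end of the path. In every 100 steps computed alike whose labelled atoms bear over 0.10 e less charge, signs aside, at the transition state, acetonitrile in the conductor-like model lowers the barrier in 31, raises it in 33 and leaves it about the same in 36: this step belongs to the 31 with the lower barrier; in SMD acetonitrile lowers this step's barrier.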